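The reaction as drawn is `CC(=O)[C:1]([C:10](C)=[O:3])=[C:4]=[O:5].C[C:2]#[CH:7]>>CC(=O)[c:1]1[c:10](C)[o:3][c:2](C)[cH:7][c:4]1=[O:5]`. The step drawn here, read from left to right, is a [4+2] cycloaddition of an alpha-oxoketene with an alkyne to a 4H-pyran-4-one.

Two bonds have to be made, O3-C2 and C4-C7, and the drawing breaks none. The ketene `CC(=O)[C:1](=[C:4]=[O:5])[C:10](C)=[O:3]` has C1 double-bonded to C4, and C4 double-bonded to O5. C1 also carries C10, an acetyl carbon with its methyl group and its double bond to O3, and beside it a second acetyl group. The partner `[CH:7]#[C:2]C` is propyne, with the triple bond C2-C7, a methyl group on C2 and a hydrogen on C7. The new bonds join the acetyl oxygen O3 to the methyl-bearing carbon C2, and the ketene carbon C4 to the hydrogen-bearing carbon C7. C2-C7 becomes a double bond. O3-C10 drops to a single bond, C1-C4 drops to a single bond, and C10-C1 rises to a double bond. In the product `CC(=O)[c:1]1[c:10](C)[o:3][c:2](C)[cH:7][c:4]1=[O:5]`, a six-membered ring holds O3, C2, C7, C4, C1 and C10, with O5 on C4 as a ketone oxygen and the second acetyl group on C1.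

Barriers are told in electronic energy, at B3LYP-D3(BJ)/def2-SVP; barriers are heights above the separated molecules; the structures are the gas-phase ones throughout, and a solvent model is laid on them in single-point calculations. For this step a barrier of 11.9 kcal/mol in the gas phase stands beside one of 14.1 kcal/mol in a conductor-like polarizable continuum model of acetonitrile; that makes a shift of +2.2 kcal/mol. Taking the 277 counted steps of the class together, the shifts centre on a median of +2.6 kcal/mol, with eight of ten inside +1.4 kcal/mol to +3.3 kcal/mol; this step belongs to those counted and lies within that span. With a further step of the class in view, add 2.6 kcal/mol to the value in the gas phase, and the result estimates that step's barrier in the conductor-like model of acetonitrile; that estimate has a margin of 1.2 kcal/mol, the span's greatest distance from the median; that margin is on the change of medium alone. Taking this step as the case, 11.9 kcal/mol plus 2.6 kcal/mol is 14.5 kcal/mol; the calculation in the conductor-like model of acetonitrile gives 14.1 kcal/mol, and that leaves 0.4 kcal/mol, inside the margin; had nothing been added, 2.2 kcal/mol would lie between the two. B3LYP-D3(BJ)/def2-SVP puts this step's gas-phase barrier too low: on the same geometries ωB97M-V/def2-TZVP gives 19.2 kcal/mol.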